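Notes to self, starting from the drawing: `CC(C)(C)[C:2]1=[CH:9][CH2:10][CH:7]=[CH:6][CH2:3]1>>CC(C)(C)[c:2]1[cH:9][cH:10][cH:7][cH:6][cH:3]1.[H][H]`. The step drawn here, read from left to right, is a loss of dihydrogen from a cyclohexa-1,4-diene to an arene. The tert-butyl group sits on C2, a ring carbon bonded directly to C3, one of the two reacting carbons. C3 carries H3 and one further hydrogen, and its other ring neighbour is C6, which bears one hydrogen. The second reacting carbon, C10, carries H10 and one further hydrogen. Its ring neighbours, C9 and C7, each bear one hydrogen and no substituent. In the six-membered ring of the diene, C3 and C10 are linked through C2 and C9 on one side and through C6 and C7 on the other, with C9-C2 and C6-C7 drawn double. H3 leaves C3 and H10 leaves C10: C3-H3 and H10-C10 break, and H10-H3 forms. C10-C9, C10-C7, C2-C3 and C3-C6 are drawn single in the diene. In the product, these four bonds and C9-C2 and C6-C7 are bonds of a benzene ring that bears the tert-butyl group on C2. C3 and C10 each keep one hydrogen there. A barrier is counted from the reactant at its lowest located minimum; no structure was relaxed in a solvent model: each such model acts on the gas-phase geometries as they are; barriers are told in electronic energy, at B3LYP-D3(BJ)/def2-SVP. For this step the calculation gives a barrier of 45.0 kcal/mol in the gas phase and of 44.4 kcal/mol in a conductor-like polarizable continuum model of acetonitrile; the shift with the change of medium is -0.6 kcal/mol. Across the 117 steps counted in this class, the median shift of the barrier is -0.3 kcal/mol; eight of ten lie between -0.5 kcal/mol and -0.1 kcal/mol; this step, itself counted, lies below that span. Should a further step of the class come up, take 0.3 kcal/mol off its barrier in the gas phase to estimate the one in the conductor-like model of acetonitrile, the margin being 0.2 kcal/mol, the farthest that the span runs from its median; the margin is as wide as the shift scatters in the class and says nothing of a model's accuracy; the margin of this class is larger than half of its median shift (0.2 kcal/mol against 0.3 kcal/mol): in eight of ten counted steps the barrier shifts the same way, by -0.5 kcal/mol at one end and -0.1 kcal/mol at the other. Worked through for this step, 45.0 kcal/mol less 0.3 kcal/mol equals 44.7 kcal/mol, and the calculation in the conductor-like model of acetonitrile has 44.4 kcal/mol, a distance of 0.3 kcal/mol, outside the margin; without the 0.3 kcal/mol of the rule the gap is 0.6 kcal/mol.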